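A: How high is the barrier in this molecule?

B: Start with the drawing. `C(C[O:5][c:6]1ccc[cH:7][c:1]1-[c:10]1[n:4](c(n[cH:9]1)S(=O)(=O)c1ccccc1)[CH3:2])C=C` The moving part is C1-C10, the bond joining a benzene ring to a five-membered imidazole ring. A sulfonyl group bearing a phenyl ring sits on the imidazole, and a butenyl ether chain sits on the benzene ring.

A: What does the motion look like?

B: The motion is a rotation about the bond between two aromatic rings, through the flat form. Next to the axis, C7 bears a hydrogen, C6 bears an ether oxygen, C9 bears a hydrogen and N4 bears a methyl group.

A: Where do the geometries come from?

B: Both geometries and energies come from OrbMol v2, which is a neural network potential.

A: The forecaster saw only the drawing and the motion, and began with the outward splay of the five-membered ring, which seemed to ease the contacts beside the axis compared with a true biphenyl. The methyl group on N4 looked like the main source of strain, and the specified passage was taken as the easier pairing, with H7 pressed against the methyl hydrogens near H2. The contact of O5 with H9 seemed mild or even slightly attractive, since the sulfonyl group made the ring electron-poor and left H9 somewhat acidic. The alkoxy chain was thought to stay in the benzene plane, pointing away from the moving bond. The forecaster weighed the hydrogen-to-methyl clash against regained conjugation between the electron-rich aryl ring and the electron-poor imidazole, with angle widening at C10 and C1 relieving part of the strain. That reasoning led to a modest barrier, well below that of the opposite passage, where O5 would meet the methyl group. At the start, the methyl group and the ortho oxygen were held to keep the rings well twisted but not perpendicular.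

B: The measure is gas-phase electronic energy, from the starting minimum. The computation gives a barrier of 8.3 kcal/mol, against 5.4 kcal/mol for the reverse step. The barrier comes from a single initial conformer. On the barrier the forecaster named 4.5 kcal/mol, which is 3.8 kcal/mol too low. Counted from the start, the final form is 2.9 kcal/mol higher.

A: What happens at the transition state?

B: At the saddle point C6 faces C9 and C7 faces N4. A second flat form, C6 beside N4, was left out. Where C6 passes C9, O5···H9 closes to 2.16 Å in the transition structure. Where C7 passes N4, H7···H2 closes to 2.03 Å in the transition state. At the transition state the dihedral angle C6-C1-C10-N4 comes to -179°.

A: And the framework along the path?

B: C1-C10 is 1.47 Å at the start, 1.48 Å at the saddle and 1.47 Å at the end. At the start the angle C6-C1-C10 is 120°, at the transition state 121°, at the end 120°. At the start the angle between the two ring planes is about 60°, at the saddle point 1°, at the end about 50°. The forecast of 58° for the twist at the start was about 2° too narrow.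

A: What stands behind those energies?

B: The potential aims to copy ωB97M-V in def2-TZVPD.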